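Faced with `c12c(c(=S)[c:8]([O-:7])co2)cccc1.c1c(ccc([CH2:6][Br:1])c1)F>>c12c(=S)[c:8]([O:7][CH2:6]c3ccc(F)cc3)coc2cccc1.[Br-:1]`, the forecaster thought of O7 attacking C6 from the back while Br1 leaves. The step is an SN2 attack on an alkyl halide by an aryloxide. As drawn, the substrate is an anion with its formal negative charge on O7. That oxygen is bonded to C8, in a ring that holds a ring oxygen, bears a thiocarbonyl sulfur on the neighbouring carbon and is fused to a benzene ring. In the fluorobenzyl bromide, the methylene carbon C6 stands between Br1 and a benzene ring with a fluorine in the para position. Between the two sides of the arrow, O7-C6 forms and C6-Br1 breaks, and bromide is the second product.

The forecaster judged O7 to be a weak nucleophile for an oxygen anion. Its charge was expected to spread from O7 through C8 into the ring and onto the sulfur, but the forecaster was mistaken about the sulfur: the thiocarbonyl is cross-conjugated, and O7 shares its charge with the ring CH next to C8. The ring oxygen should add some inductive stabilization. Attack through O7 would have to localize this charge, so the barrier should exceed that of a simple alkoxide. The benzylic carbon was expected to help in the opposite direction. The forecaster reasoned that the benzene ring would conjugate with a developing p-type orbital at C6 and would lower the barrier. Bromide should be a good leaving group. The forecaster concluded with a single value for the barrier from these opposing effects. A stabilized nucleophile and a benzylic centre should both favour long bonds at the saddle point. The forecaster reasoned that C6-Br1 would stretch beyond its length in the reactant. The forecaster reasoned that O7-C6 would be long compared with the same bond in the product.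

Now to the calculation. The origin of energies and geometries is OrbMol v2, a neural network potential. Barriers start from the two partners' complex, in gas-phase electronic energy, where nothing else is named. For this step the calculation arrives at a barrier that comes to 12.7 kcal/mol. The blind forecast of 13.0 kcal/mol for the barrier lay 0.3 kcal/mol too high. The path was traced from a single starting conformer.

The next question is what the saddle point looks like. GFN2-xTB provided both the charges and the Wiberg bond orders. As for the charge, the substrate has given up charge at the transition state, and the fluorobenzyl bromide has taken up charge at the saddle point. The saddle point has an O7-C6 bond order of 0.25 at the saddle, a C6-Br1 bond order of 0.51 and an O7-C8 bond order of 1.32. Two distances remain. The bond to bromine shows C6-Br1 at 1.98 Å at the start of the path and C6-Br1 at 2.43 Å in the transition state. The forecast of 2.38 Å for C6-Br1 proved 0.05 Å too short. The bond to oxygen shows an O7-C6 length of 1.43 Å in the path's last minimum and O7-C6 at 2.10 Å at the transition state. The forecast of 2.02 Å for O7-C6 ended up 0.08 Å too short. The potential imitates ωB97M-V with def2-TZVPD.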